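The forecaster pictured two cumulenes meeting, one across its carbon-carbon double bond, the other across its carbon-oxygen double bond. Let us write the two molecules on the board and stay with them for a while.

As drawn, from left to right, this step is a [2+2] cycloaddition of two ketenes to a 4-alkylidene beta-lactone (the diketene type).

Partner A is `CCC(C)=[C:5]=[O:6]`, which bears C5 and O6, and partner B is `O=[C:9]=[CH:1]Br`, which bears C1 and C9.

We read the atoms off the drawing. C5 is the central carbon of partner A, and O6 is its oxygen. The carbon next to C5 bears an ethyl and a methyl group, and it stays double-bonded to C5 in the product, now outside the ring. C9 is the central carbon of partner B and keeps its own oxygen as a carbonyl group. C1 bears the bromine and a hydrogen, and both stay there. Two bonds form, C1-C5 and C9-O6. C1-C9 drops to a single bond, and C5-O6 drops to a single bond as well. The product as drawn holds a four-membered ring.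

Now we follow the forecast from these drawings. The forecaster expected C1 to be the nucleophilic end of partner B, attacking C5 as the electrophilic site of partner A. It reasoned that O6 would then bond to C9 and close the ring. The forecaster argued that the carbon-carbon interaction should polarise the pair, making O6 nucleophilic and C9 electrophilic. The forecaster reasoned that the two alkyl groups on partner A would enrich O6 and assist its bond, while they would also make C5 a weaker electrophile. The bromine on partner B was thought to weaken C1 as a nucleophile and to strengthen C9 as an electrophile. The forecaster concluded that these opposing effects would leave a reaction proceeding thermally but not instantly. The forecaster expected C1-C5 to be well on its way at the saddle point, with C9-O6 expected to stay long. The forecaster concluded that a transition state with one bond substantially formed and the other barely begun would be central overall.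

We turn to the calculation, and here barriers are counted from the complex of the two partners; unless something else is named they are given in electronic energy, in the gas phase, at ωB97M-V/def2-TZVP//B3LYP-D3(BJ)/def2-SVP. Let us start with the height of the climb across several functionals.

On the geometries optimised at B3LYP-D3(BJ)/def2-SVP, the saddle point's and those of the minima on both sides, the barrier in electronic energy above the complex of the two partners in the gas phase comes to 24.8 kcal/mol at B3LYP-D3(BJ)/def2-SVP, 21.4 kcal/mol at PBE0-D3(BJ)/def2-TZVP, 27.1 kcal/mol at ωB97X-D/def2-SVP, 26.6 kcal/mol at ωB97X-D/def2-TZVP and 24.8 kcal/mol at ωB97M-V/def2-TZVP.

As for the height of the climb, the blind forecast of 24.0 kcal/mol for the barrier in electronic energy above the complex of the two partners at ωB97M-V/def2-TZVP//B3LYP-D3(BJ)/def2-SVP in the gas phase came out 0.8 kcal/mol too low, which counts as a hit.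

The path as a whole carries a -31.6 kcal/mol reaction energy in electronic energy between the minima at the two ends of the path at ωB97M-V/def2-TZVP//B3LYP-D3(BJ)/def2-SVP in the gas phase.

What does the climb pay for? Each partner pays for its change of shape, and the electronic distortion energy of partner B at B3LYP-D3(BJ)/def2-SVP in the gas phase, 11.9 kcal/mol, is smaller than that of partner A, 16.0 kcal/mol. Facing that cost stands an electronic interaction energy of -9.8 kcal/mol between the two distorted partners at the transition state at B3LYP-D3(BJ)/def2-SVP in the gas phase. The frontier orbitals offer two pairings across the partners, and the gap from the HOMO of partner A to the LUMO of partner B at B3LYP-D3(BJ)/def2-SVP, 3.6 eV, is smaller than the gap from the HOMO of partner B to the LUMO of partner A at B3LYP-D3(BJ)/def2-SVP, 5.7 eV.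

For the electron count we need a convention: charges are IAO charges and bond orders are Wiberg bond orders in the IAO basis, at B3LYP-D3(BJ)/def2-SVP. Charge crosses between the two molecules: partner A has taken up 0.20 e of charge at the transition state, and partner B has given up 0.20 e of charge at the transition state.

Now we go to the board with a ruler. For the carbon-carbon contact, the optimised structure has C1-C5 measuring 1.99 Å at the transition state, against C1-C5 measuring 1.50 Å at the product end of the path. The blind forecast of 2.05 Å for C1-C5 at the transition state came out 0.06 Å too long, which counts as a hit.

The carbon-oxygen contact comes out with C9-O6 measuring 2.13 Å, against C9-O6 measuring 1.38 Å at the product end of the path. The blind forecast of 2.45 Å for C9-O6 at the transition state came out 0.32 Å too long.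

Lengths alone leave us wanting a second measure, so we ask how far the bonds have come. The calculation assigns a bond order of 0.41 for C1-C5 and a bond order of 0.20 for C9-O6. The two bonds of the old cumulenes show a bond order of 1.33 for C1-C9 and a bond order of 1.51 for C5-O6. Set against the two ends of the path, C1-C5 has made 41% of its change in bond order, and C9-O6 has made 19% of its change in bond order. We also want one figure for the pair, and on average the two forming bonds stand at 30% of their change in bond order. Beside it we write a synchronicity of 0.65 at the transition state.

The blind forecast that the transition state would be central does not hold: the transition state is early.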